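`COC(=O)[C:7](C#N)=[N+:5]=[N-:9].Cl[C:3]#[CH:1]`

Start with the ring of five atoms in which the bonds change, C7, N5, N9, C1 and C3, and read the step as drawn: `COC(=O)[C:7](C#N)=[N+:5]=[N-:9].Cl[C:3]#[CH:1]>>COC(=O)[C@:7]1(C#N)[N:5]=[N:9][CH:1]=[C:3]1Cl`. As drawn, from left to right, this step is a 1,3-dipolar cycloaddition of a diazo compound to an alkyne. What do you have on the left? Two molecules. One is the diazo compound `COC(=O)[C:7](C#N)=[N+:5]=[N-:9]`: C7 carries a methyl ester group and a cyano group and is doubly bonded to N5, which bears the positive formal charge, while N9 at the end of the chain bears the negative one. The other is the alkyne `[CH:1]#[C:3]Cl`, with chlorine on C3 and hydrogen on C1. And on the right? One molecule, `COC(=O)[C@:7]1(C#N)[N:5]=[N:9][CH:1]=[C:3]1Cl`, a five-membered ring with no formal charges. Which bonds are new? C7-C3 forms, joining the diazo carbon to the carbon that bears chlorine, and N9-C1 forms, joining the end nitrogen to the carbon that bears hydrogen. Which bonds are gone? None breaks as drawn: C7-N5 drops to a single bond, and C3-C1 drops from a triple to a double bond. What is new at C7? It is a stereocentre on the product side, drawn as one configuration. Everything here is at B3LYP-D3(BJ)/def2-SVP in the gas phase, the geometries and harmonic frequencies too; throughout this class two molecules become one; both reaction energies are differences between the separate, relaxed molecules of the two sides, product side less reactant side; 298.15 K, every species an ideal gas at 1 atm. In electronic energy the reaction energy is -42.8 kcal/mol, in free energy -27.7 kcal/mol: this step's correction comes to +15.1 kcal/mol. Two molecules end as one, so free motion has turned into vibration: the entropy term alone comes to +12.8 kcal/mol; the rest of the correction, +2.3 kcal/mol, is zero-point energy and thermal enthalpy. Over all 22,021 computed steps in which two molecules become one, whatever their class, none larger than 28 non-hydrogen atoms, +18.1 kcal/mol is the median correction, and from +16.1 kcal/mol to +19.7 kcal/mol lie four in five; without a class to go by, the estimate is the electronic reaction energy plus 18.1 kcal/mol, give or take 2.0 kcal/mol. That count is mostly of cycloadditions, though, and a whole class of any kind can lie outside its margin, often at about 15 kcal/mol. Set apart as this class, 479 counted steps show a median correction of +17.6 kcal/mol, with +15.8 kcal/mol to +19.3 kcal/mol for four in five; the step told here stands under that range. On a further step of the class the estimate of the reaction energy in free energy is its electronic reaction energy plus 17.6 kcal/mol, give or take 1.8 kcal/mol, as far as that range reaches from the median; such a margin covers the correction alone and says nothing of how accurate either reaction energy is. This step by the coarser rule: -24.7 kcal/mol, against -27.7 kcal/mol from the calculation, a gap of 3.0 kcal/mol, outside that rule's margin of 2.0 kcal/mol. By the class's median, -42.8 kcal/mol plus 17.6 kcal/mol, the estimate for this step is -25.2 kcal/mol: a gap of 2.5 kcal/mol to the computed -27.7 kcal/mol, outside the class's margin of 1.8 kcal/mol; the nearer estimate is the class's.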